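The bonds to make and break can be read off the reaction as drawn, `C1CC1[N+:4](=[CH2:5])[O-:2].C[C:7]1=[C:1](C)C(=O)OC1=O>>C[C@:7]12C(=O)OC(=O)[C@@:1]1(C)[O:2][N:4](C1CC1)[CH2:5]2`: C5-C7 and O2-C1 form, and no bond is drawn as breaking outright, while C5-N4 drops to a single bond and C7-C1 drops to a single bond.

As drawn, from left to right, this step is a 1,3-dipolar cycloaddition of a nitrone to an alkene.

On the left stands the nitrone `[CH2:5]=[N+:4]([O-:2])C1CC1`. Its N4 carries a formal positive charge and has three neighbours: O2, which carries a formal negative charge, the methylene carbon C5, and a cyclopropyl ring. The alkene `C[C:7]1=[C:1](C)C(=O)OC1=O` is a five-membered ring. C7 and C1 are the two carbons of its double bond, each of them bears a methyl group, and the remaining ring positions are two carbonyl carbons linked through a ring oxygen. C5 is to be joined to C7, and O2 to C1. The drawn product `C[C@@:7]12[CH2:5][N:4](C3CC3)[O:2][C@:1]1(C)C(=O)OC2=O` holds a new five-membered ring made of O2, N4, C5, C7 and C1, and this ring shares C7-C1 with the old one. Both formal charges are gone on that side. This much the drawing settles, and what it leaves open is the path between the two sides.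

Heights on that path need a convention: unless the sentence names something else, read every energy as electronic energy at B3LYP-D3(BJ)/def2-SVP in the gas phase and every barrier as measured from the complex of the two partners. How high does the path climb between these structures? The calculation gives a 14.7 kcal/mol barrier in electronic energy above the complex of the two partners at B3LYP-D3(BJ)/def2-SVP in the gas phase. Beside it stands an 18.1 kcal/mol barrier in electronic energy above the complex of the two partners at ωB97M-V/def2-TZVP//B3LYP-D3(BJ)/def2-SVP in the gas phase.

Where on the path does the transition state stand? The transition state lies at 46% of the stretch of the path in which the bonds change.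

Now the two new bonds. The bond orders are of Wiberg's kind, in the IAO basis. Do C5-C7 and O2-C1 change together, or one after the other? Along the path C5-C7 changes before O2-C1.

How far apart do their changes lie? C5-C7 has made half of its change by 46% of the stretch of the path in which the bonds change, and O2-C1 has made half of its change by 67% of that stretch.

Which of the two has come further at the transition state? At the transition state, O2-C1 is less advanced than C5-C7.

C5, C7, O2 and C1 remain the atoms to watch. Take the distances C5-C7 and O2-C1 once more: once 50% of the stretch of the path in which the bonds change lies behind, the electronic energy at B3LYP-D3(BJ)/def2-SVP in the gas phase has come to 14.4 kcal/mol above the complex of the two partners; C5-C7 measures 1.93 Å (bond order 0.55), O2-C1 measures 2.16 Å (0.32).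

The same two pairs of atoms, C5 with C7 and O2 with C1, then stand like this: once 100% of that stretch lies behind, the energy has come to -4.6 kcal/mol; C5-C7 measures 1.57 Å (bond order 0.92), O2-C1 measures 1.53 Å (0.85).

From the point at 100% of that stretch the energy has 6.8 kcal/mol yet to fall to the minimum at the product end of the path. The calculation puts the step at a -11.4 kcal/mol reaction energy in electronic energy between the minima at the two ends of the path at B3LYP-D3(BJ)/def2-SVP in the gas phase.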